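In `COC[C:2](COC)=[C:3]=O.C[C:6]#[CH:4]>>COC[C:2]1(COC)[C:3](=O)[CH:4]=[C:6]1C`, the bonds to be made are C2-C6 and C3-C4, and no pair of bonded atoms comes fully apart.

The step drawn here, read from left to right, is a [2+2] cycloaddition of a ketene with an alkyne to a cyclobutenone.

What are the two molecules on the left? The ketene `COC[C:2](=[C:3]=O)COC` has a double bond between C2 and C3, and C3 carries a second double bond, to oxygen. The alkyne `[CH:4]#[C:6]C` is propyne, with a triple bond between C4 and C6.

What sits at the reacting atoms? C2 bears two methoxymethyl groups and no hydrogen. C4 is the terminal carbon of the alkyne and bears one hydrogen. C6 bears the methyl group.

Which end of one molecule meets which end of the other? The carbonyl carbon C3 bonds to the hydrogen-bearing C4, and C2 bonds to the methyl-bearing C6.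

What stands on the right? The product `COCC1(COC)C(=O)C=C1C` is one molecule, built on a four-membered carbon ring that holds a ketone group and one carbon-carbon double bond.

What becomes of the multiple bonds between the reacting atoms? C2-C3 drops to a single bond. C4-C6, a triple bond in propyne, is the double bond of the product.

In this class two molecules become one; geometries, harmonic frequencies and energies are all computed at B3LYP-D3(BJ)/def2-SVP in the gas phase; both reaction energies are differences between the separate, relaxed molecules of the two sides, product side less reactant side; each species counts as an ideal gas at 1 atm, 298.15 K.

In electronic energy the reaction energy is -45.5 kcal/mol, in free energy -29.3 kcal/mol: this step's correction comes to +16.2 kcal/mol.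

By itself the entropy term is +13.5 kcal/mol: of two molecules' translation and rotation only one molecule's is left in the product; the remaining +2.7 kcal/mol of the correction comes from zero-point energy and thermal enthalpy.

Taking every class together, over 22,021 computed steps in which two molecules become one, none larger than 28 non-hydrogen atoms, around a median of +18.1 kcal/mol, four in five of the corrections lie from +16.1 kcal/mol to +19.7 kcal/mol; where no class is known, add 18.1 kcal/mol to the electronic reaction energy and keep a margin of 2.0 kcal/mol. That count is mostly of cycloadditions, though, and a whole class of any kind can lie outside its margin, often at about 15 kcal/mol.

Within the class, over 76 counted steps, the correction has its median at +15.9 kcal/mol; +15.0 kcal/mol to +17.3 kcal/mol holds four of five; the step told here stands inside that range.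

On a further step of the class the estimate of the reaction energy in free energy is its electronic reaction energy plus 15.9 kcal/mol, give or take 1.4 kcal/mol (how far that range reaches from its median); both margins are on the correction between the two kinds of energy, neither on the level's own error.

Worked on this step, the rule by the count of molecules gives -27.4 kcal/mol; computed: -29.3 kcal/mol; 1.9 kcal/mol apart, inside the count's margin of 2.0 kcal/mol.

With the class's median instead, -45.5 kcal/mol plus 15.9 kcal/mol makes -29.6 kcal/mol, 0.3 kcal/mol away from the computed -29.3 kcal/mol, inside the class's margin of 1.4 kcal/mol; of the two the class's rule lands nearer.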